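When the ring `C[C@@H:1]1[CH:7]=[C:6](C2OCCO2)[CH2:4][S:5]1(=O)=O` loses sulfur dioxide, what do the paths to the Z-alkene and the E-alkene have in common, and how high is each barrier?

Let us begin with the drawing and read it slowly. The ring has five atoms, and one of them is the sulfur S5, which carries two oxygens. On one side of S5 stands C1, a carbon with a methyl group and one hydrogen. On the other side stands C4, a plain methylene carbon. C1 is bonded to C7, a carbon with one hydrogen, and C7 is joined to C6 by the ring double bond. C6 is bonded to C4 and also carries a cyclic acetal, a second five-membered ring with two oxygens. The two reactants are drawn as mirror images at C1, but either enantiomer can take either path.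

Now compare the two sides of the arrow. Both C1-S5 and C4-S5 break, and S5 leaves with its two oxygens as sulfur dioxide. C1-C7 rises to a double bond, C6-C4 rises to a double bond, and C7-C6 drops to a single bond. These changes are the same on both paths, so the list of bonds does not tell them apart. The paths go by the name of the new alkene: the Z-alkene path is `C[C@@H:1]1[CH:7]=[C:6](C2OCCO2)[CH2:4][S:5]1(=O)=O>>C/[CH:1]=[CH:7]\[C:6](C1OCCO1)=[CH2:4].O=[S:5]=O`, and the E-alkene path is `C[C@H:1]1[CH:7]=[C:6](C2OCCO2)[CH2:4][S:5]1(=O)=O>>C/[CH:1]=[CH:7]/[C:6](C1OCCO1)=[CH2:4].O=[S:5]=O`.

So what might separate them? From the structures alone, one would expect C1 and C4 to rotate in opposite senses as the sulfur departs. The forecaster reasoned that the methyl on C1 would swing outward on the way to the E-alkene and inward on the way to the Z-alkene. The forecaster argued that an inward methyl would be pushed toward the inward hydrogen on C4. It thought that this methyl would also come to lie on the side of C6 and its acetal group. The forecaster expected that an outward methyl would meet only the hydrogen on C7. The forecaster judged that the E-alkene path would have the lower barrier by the gap that one inward methyl should bring.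

For the energies, the level is ωB97M-V/def2-TZVP//B3LYP-D3(BJ)/def2-SVP in the gas phase and the energies are given in electronic energy, unless something else is named; a barrier is counted from the reactant at its lowest located minimum. On the order of the two paths, the blind forecast that the E-alkene path would have the lower barrier holds: the barrier in electronic energy above the reactant at its lowest located minimum at ωB97M-V/def2-TZVP//B3LYP-D3(BJ)/def2-SVP in the gas phase on the Z-alkene path, 36.8 kcal/mol, is higher than that on the E-alkene path, 31.2 kcal/mol. The blind forecast of 3.5 kcal/mol for the gap by which the E-alkene path would lie below the other, both barriers taken in electronic energy above the reactant at its lowest located minimum at ωB97M-V/def2-TZVP//B3LYP-D3(BJ)/def2-SVP in the gas phase, came out 2.1 kcal/mol too small. Setting the two barriers side by side, the barrier in electronic energy above the reactant at its lowest located minimum at ωB97M-V/def2-TZVP//B3LYP-D3(BJ)/def2-SVP in the gas phase of the Z-alkene path lies 5.6 kcal/mol above that of the E-alkene path. The E-alkene path is favoured over the Z-alkene path, of the paths computed.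

Now let us look inside the two transition states. By bond order is meant the Wiberg bond order in the IAO basis, by charge the IAO charge, at B3LYP-D3(BJ)/def2-SVP. Where does the saddle point stand between reactant and products? The transition state is central in both paths. Take the bond from sulfur to the methylene end. C4-S5 stands at 51% of its change in bond order at the Z-alkene transition state, and C4-S5 stands at 46% of its change in bond order at the E-alkene transition state. The two paths are about the same in the share of its change in bond order that C1-S5 has made, the charge on C1 and the charge on C4, all at the transition state.

Next, turn to the departing atom itself. The charge on S5 at the Z-alkene transition state, 1.48 e, is more negative than that at the E-alkene transition state, 1.51 e.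

Beyond the saddle point lie the separated products, the diene and sulfur dioxide. For these two sides of the arrow, the reaction energy in electronic energy between the separate, relaxed molecules of the two sides at ωB97M-V/def2-TZVP//B3LYP-D3(BJ)/def2-SVP in the gas phase on the E-alkene path, 18.8 kcal/mol, is lower than that on the Z-alkene path, 22.5 kcal/mol.

Finally, set this beside the barriers you already have: the barrier in electronic energy above the reactant at its lowest located minimum at B3LYP-D3(BJ)/def2-SVP in the gas phase on the Z-alkene path, 21.0 kcal/mol, is higher than that on the E-alkene path, 17.0 kcal/mol.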